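`C[S@:4]([CH2:1][C:3](c1cccc(C#N)c1)=[CH2:5])=[O:6]>>C[S:4][O:6][CH2:5][C:3](c1cccc(C#N)c1)=[CH2:1]`

`COC(=O)C[C:3](=[CH2:5])[CH2:1][S@@:4](C)=[O:6]>>COC(=O)C[C:3]([CH2:5][O:6][S:4]C)=[CH2:1]`

Read from left to right, both reactions drawn here are of one class: each is a [2,3]-sigmatropic rearrangement of an allylic sulfoxide or selenoxide (the Mislow-Evans type).

The 3-cyanophenyl member and the (methoxycarbonyl)methyl member differ in one group, the one on C3. In the 3-cyanophenyl member, C3 carries a benzene ring with a cyano group meta to the point of attachment; in the (methoxycarbonyl)methyl member, it carries a methylene group joined to a methyl ester. The rest of the two reactants is shared: each is an allylic methyl sulfoxide, in which sulfur S4 holds a methyl group and oxygen O6 and is joined through the methylene carbon C1 to C3, while C3 is double-bonded to the terminal methylene carbon C5. In both reactions the new bond C5-O6 forms and C1-S4 breaks. C3-C1 rises to a double bond, while C5-C3 and S4-O6 each drop to a single bond. At the transition state C1, C3, C5, O6 and S4 form a ring of five atoms. C3 itself forms no bond and breaks none; it stands next to C1 and C5, the carbons at the two ends of the allyl unit. In each product, C1 is a terminal methylene double-bonded to C3, and C5 carries O6, which is bonded to S4 and its methyl group: an allylic methyl sulfenate with the group still on C3.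

Both media use one set of geometries, optimised in the gas phase; the numbers compared are electronic energies at B3LYP-D3(BJ)/def2-SVP; which barrier is the lower is said only for gaps over 1.0 kcal/mol; for either member a barrier is the height above the reactant at its lowest located minimum.

In the gas phase one finds a barrier of 11.8 kcal/mol for the 3-cyanophenyl member and of 15.8 kcal/mol for the (methoxycarbonyl)methyl member; the 3-cyanophenyl member's is the lower by 4.0 kcal/mol.

The 3-cyanophenyl member comes to a barrier of 15.3 kcal/mol in a conductor-like polarizable continuum model of acetonitrile, the (methoxycarbonyl)methyl member to one of 18.7 kcal/mol: the two lie 3.4 kcal/mol apart, and the 3-cyanophenyl member has the lower barrier.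

From the gas phase to the conductor-like model of acetonitrile the 3-cyanophenyl member's barrier moves by +3.5 kcal/mol and the (methoxycarbonyl)methyl member's by +2.9 kcal/mol; the gap, the (methoxycarbonyl)methyl member's barrier less the 3-cyanophenyl member's, goes from +4.0 kcal/mol to +3.4 kcal/mol: a move of 0.6 kcal/mol.

For the 155 pairs counted in this class, which 130 reactions make up, the same change of medium moves a barrier by 2.7 kcal/mol in the median and a pair's gap by 0.5 kcal/mol, sizes without sign; eight of ten gaps move by 1.4 kcal/mol or less; the order that is called in the gas phase, in 99 pairs, stands in the conductor-like model of acetonitrile in 83, is turned round in none and is too close to call in 16; the class's count takes in this pair too.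

Where a further pair of the class comes in, carry the gap over from the gas phase to the conductor-like model of acetonitrile unchanged and allow 1.4 kcal/mol, which covers eight cases of ten; a barrier by itself moves by 2.7 kcal/mol in the median, at least twice as far as a gap (0.5 kcal/mol); what is counted is what the change of medium does to a pair's gap, not the error of the continuum model.

For this pair the gap's move is 0.6 kcal/mol: within the 1.4 kcal/mol that covers eight cases of ten; and the order stands: the lower barrier is the 3-cyanophenyl member's in the gas phase and in the conductor-like model of acetonitrile.

How often such an estimate holds was counted on some computed cases of the class; for further cases it may hold less often.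

B3LYP-D3(BJ)/def2-SVP puts the gas-phase barriers too low: on the same geometries ωB97M-V/def2-TZVP gives 24.3 kcal/mol for the 3-cyanophenyl member and 29.9 kcal/mol for the (methoxycarbonyl)methyl member.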